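The bonds to be made and broken carry their atom labels in this drawing: `Br[C:1]#[N+:2][O-:7].CC(C)(C)C(=O)[CH:9]=[CH2:3]>>CC(C)(C)C(=O)[C@@H:9]1[O:7][N:2]=[C:1](Br)[CH2:3]1`. The step drawn here, read from left to right, is a 1,3-dipolar cycloaddition of a nitrile oxide to an alkene.

Two new bonds have to be made, C1-C3 and O7-C9. No bond is marked to break outright. Instead, two multiple bonds give up order as drawn: C1-N2 is a triple bond in the starting material and a double bond in the product, and C3-C9 drops to a single bond.

Take the molecules one at a time. The nitrile oxide `[O-:7][N+:2]#[C:1]Br` is a short, linear-drawn chain of bromine, C1, N2 and O7. Bromine is the one substituent on C1, N2 carries a formal plus charge and O7 a formal minus charge. The partner `[CH2:3]=[CH:9]C(=O)C(C)(C)C` is a ketone whose carbonyl carbon bears a tert-butyl group on one side and a vinyl group on the other. In that vinyl group, C9 is the carbon attached to the carbonyl and carries one hydrogen, while C3 is the methylene end and carries two. The labels pair the ends up: the carbon end of the nitrile oxide, C1, joins the methylene end, C3, and the oxygen end, O7, joins C9, the alkene carbon next to the ketone.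

What is new in the product `CC(C)(C)C(=O)[C@H:9]1[CH2:3][C:1](Br)=[N:2][O:7]1` is a ring of five atoms, made of O7, N2, C1, C3 and C9. Bromine stays on C1, the acyl group stays on C9, C9 is now a stereocentre, and the formal charges are gone. At the saddle point the reacting atoms form a ring of five atoms, and the ketone's carbonyl group there is s-cis to the reacting C3-C9 double bond.

Both barriers are electronic energies in the gas phase, counted from the complex of the two partners, on geometries from B3LYP-D3(BJ)/def2-SVP. Counted from the separated molecules this step's barrier at B3LYP-D3(BJ)/def2-SVP is 1.4 kcal/mol: the two first bind to a complex 7.5 kcal/mol below them, and it is from that complex that the climb to the saddle point starts; so the barriers here count from it. Keep basis-set superposition in mind: with a double-zeta basis, partners that sit close use each other's basis functions, so the complex and the saddle point both come out a few kcal/mol too low relative to the separated molecules. 8.9 kcal/mol at B3LYP-D3(BJ)/def2-SVP, 9.3 kcal/mol at B3LYP-D3(BJ)/def2-TZVP: this step's barrier moves by +0.4 kcal/mol between the two. Eight of ten of the 1,474 steps of its class computed alike show a move between +0.1 kcal/mol and +1.2 kcal/mol, with a median of +0.7 kcal/mol: this step lies inside that span. A next step of this class computed alike: its barrier at B3LYP-D3(BJ)/def2-SVP plus the class's median, give or take 0.6 kcal/mol, is what to expect at B3LYP-D3(BJ)/def2-TZVP: it held in eight of ten or more of these steps. For this step the sum is 9.6 kcal/mol and the barrier at B3LYP-D3(BJ)/def2-TZVP 9.3 kcal/mol: 0.3 kcal/mol apart, within the allowance; with nothing added the two barriers lie 0.4 kcal/mol apart; this step is itself among the 1,474 steps counted.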